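How close did a forecast made from the structures alone come to the calculated barrier and transition state of this step?

Let us start with what the forecaster had in front of it. It could see the structures, the bonds that change, the level, the medium and what was asked, but it could see no number of the calculation. You and I can begin in the same place, so here is the step as drawn: `C/[C:4](c1ccc(Br)cc1)=[S+:6]\[O-:1].FC(F)(F)[C:7]#[CH:2]>>C[C@:4]1(c2ccc(Br)cc2)[S:6][O:1][C:7](C(F)(F)F)=[CH:2]1`. As drawn, from left to right, this step is a 1,3-dipolar cycloaddition of a sulfine (a thiocarbonyl oxide) to an alkyne. Partner A is `C/[C:4](=[S+:6]\[O-:1])c1ccc(Br)cc1`, which bears O1, C4 and S6, and partner B is `[CH:2]#[C:7]C(F)(F)F`, which bears C2 and C7.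

Take a moment to read the drawing. C4 carries a methyl group and a bromophenyl ring, and it is double-bonded to S6. S6 bears the formal positive charge and O1 the formal negative one. In partner B, C7 carries the trifluoromethyl group and C2 carries a hydrogen. Two bonds form, C4-C2 and O1-C7, and a ring of five atoms closes from C4, S6, O1, C7 and C2. C4-S6 drops to a single bond, and the triple bond between C2 and C7 is drawn as a double bond in the ring.

From those structures, the forecaster reasoned that C4 would be the nucleophilic end of its three-atom unit. The forecaster thought that the trifluoromethyl group would pull density from C7 and make C2 the site of attack. It expected O1 to reach C7 as C4 reached C2. The forecaster inferred that O1-C7 would be the longer of the two forming distances. It argued that the methyl and bromophenyl groups would push C4-C2 somewhat outward. The forecaster judged that the linear alkyne would have to bend, and it reasoned that this would raise the barrier. It thought that the matched polarization with the trifluoromethyl group would hold the barrier in check. It concluded that the transition state would be central.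

Now let us go through the calculation one item at a time. The path has a single stage.

What about the two forming bonds? The optimised geometry has a C4-C2 distance of 2.25 Å at the transition state. The forecast of 2.25 Å for C4-C2 is exactly the calculated value and counts as a hit. The second new bond comes in with an O1-C7 distance of 2.08 Å. The forecast of 2.32 Å for O1-C7 is 0.24 Å longer than the calculated value. The guess that O1-C7 would be the longer forming distance does not hold: it is the shorter. For scale, the finished ring has a C4-C2 distance of 1.52 Å at the product end of the path and an O1-C7 distance of 1.35 Å.

How far along is the saddle point, then? We need a measure for that. The charges are IAO charges and the bond orders are of Wiberg's kind, in the IAO basis, at B3LYP-D3(BJ)/def2-SVP. The bond order of C4-C2 at the transition state, 0.31, and that of O1-C7, 0.31, are about the same. Partner A shows a C4-S6 bond order of 1.26 at the transition state and an S6-O1 bond order of 1.14. Partner B shows a C2-C7 bond order of 2.48. C4-C2 has made 31% of its change in bond order, and O1-C7 has made 28% of its change in bond order. On average the two forming bonds stand at 30% of their change in bond order. The blind forecast that the transition state would be central does not hold: the saddle point is early.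

Next, look at the orbitals of the two partners. Partner A has the HOMO of partner A at -6.2 eV at B3LYP-D3(BJ)/def2-SVP and the LUMO of partner A at -2.6 eV at B3LYP-D3(BJ)/def2-SVP. Partner B has the HOMO of partner B at -8.9 eV at B3LYP-D3(BJ)/def2-SVP and the LUMO of partner B at -0.3 eV at B3LYP-D3(BJ)/def2-SVP. The gap from the HOMO of partner B to the LUMO of partner A at B3LYP-D3(BJ)/def2-SVP, 6.3 eV, is larger than the gap from the HOMO of partner A to the LUMO of partner B at B3LYP-D3(BJ)/def2-SVP, 5.9 eV. On the charge between them, partner A has given up 0.04 e of charge at the transition state, and partner B has taken up 0.04 e of charge at the transition state.

That leaves the energies. Energies are given in electronic energy at ωB97M-V/def2-TZVP//B3LYP-D3(BJ)/def2-SVP in the gas phase, unless something else is named, and a barrier is counted from the separated molecules. The step as a whole has a reaction energy in electronic energy between the separate, relaxed molecules of the two sides at ωB97M-V/def2-TZVP//B3LYP-D3(BJ)/def2-SVP in the gas phase that comes to -51.9 kcal/mol. Last comes the climb to the saddle point. With the saddle point and the minima on both sides kept as optimised at B3LYP-D3(BJ)/def2-SVP, the barrier in electronic energy above the separated molecules in the gas phase comes to 10.5 kcal/mol at B3LYP-D3(BJ)/def2-SVP, 9.7 kcal/mol at PBE0-D3(BJ)/def2-SVP, 16.9 kcal/mol at PBE0-D3(BJ)/def2-TZVP, 23.1 kcal/mol at ωB97X-D/def2-TZVP and 19.3 kcal/mol at ωB97M-V/def2-TZVP. The blind forecast of 17.0 kcal/mol for the barrier in electronic energy above the separated molecules at ωB97M-V/def2-TZVP//B3LYP-D3(BJ)/def2-SVP in the gas phase lies 2.3 kcal/mol under the calculated value.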